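The discussion opens at the reactant end of the path, where the drawn connectivity of both partners is intact. One partner is the amine `C[N:5](C)C`, the other the alkyl chloride `CCC[C@H:9](C)[Cl:3]`. In the amine, N5 carries three methyl groups and no formal charge. In the alkyl chloride, C9 is a stereocentre bearing a hydrogen, a methyl group, a propyl chain and Cl3. The step as drawn reads `C[N:5](C)C.CCC[C@H:9](C)[Cl:3]>>CCC[C@@H:9](C)[N+:5](C)(C)C.[Cl-:3]`. As drawn, from left to right, this step is a Menshutkin reaction (an amine with an alkyl halide). On the right-hand side N5 bears four carbon substituents and a formal positive charge, C9 has exchanged Cl3 for N5, and Cl3 stands alone as the chloride anion with a formal negative charge. Two bonds are therefore at issue: N5-C9 forms and C9-Cl3 breaks. The stereo marks at C9 in the two drawings are opposite, with N5 written in the place of Cl3, so the drawn configuration at C9 is inverted.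

What the drawings leave open is the height of the barrier, its place along the path and the timing of the two changes. Those are matters for the calculation. Two conventions govern what comes next. Throughout, barriers are counted from the complex of the two partners; unless something else is named they are given in electronic energy, in a conductor-like polarizable continuum model of acetonitrile, at B3LYP-D3(BJ)/ma-def2-SVP (with p functions on hydrogen); the geometries were optimised in that medium too. Charges are IAO charges and bond orders are Wiberg bond orders in the IAO basis.

The path has a single stage. Attention belongs on N5, C9 and Cl3, the three atoms whose connections are in play. 26% into the stretch of the path in which the bonds change, the electronic energy at B3LYP-D3(BJ)/ma-def2-SVP (with p functions on hydrogen) in a conductor-like polarizable continuum model of acetonitrile stands at 10.7 kcal/mol above the complex of the two partners; N5-C9 is 2.65 Å long (bond order 0.11), C9-Cl3 is 2.31 Å long (0.55). Both lengths are given from C9, the atom shared by the two bonds.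

Do N5-C9 and C9-Cl3 change together, or one after the other? Along the path N5-C9 lags behind C9-Cl3. C9-Cl3 reaches half of its change at 34% of the stretch of the path in which the bonds change, and N5-C9 reaches half of its change at 62% of that stretch.

Where along this stretch does the transition state lie? The transition state comes at 41% of that stretch. And how far has each bond come at that saddle point? At the transition state, N5-C9 is less advanced than C9-Cl3. Judged by how far the bond changes have come at the transition state, 42% on average (under 40% early, over 60% late), the transition state is central; the per cent of the stretch says where it lies on the way, which is another measure.

How high does the saddle point stand above the starting complex? In the calculation, the answer is a barrier in electronic energy above the complex of the two partners at B3LYP-D3(BJ)/ma-def2-SVP (with p functions on hydrogen) in a conductor-like polarizable continuum model of acetonitrile that comes to 12.0 kcal/mol. Right beside it stands a barrier in electronic energy above the complex of the two partners at ωB97M-V/def2-TZVP//B3LYP-D3(BJ)/ma-def2-SVP (with p functions on hydrogen) in a conductor-like polarizable continuum model of acetonitrile that comes to 20.1 kcal/mol.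

The pair to read once more is N5-C9 and C9-Cl3, now on the product side of the saddle point. 96% into the stretch of the path in which the bonds change, the electronic energy at B3LYP-D3(BJ)/ma-def2-SVP (with p functions on hydrogen) in a conductor-like polarizable continuum model of acetonitrile stands at 7.6 kcal/mol below the complex of the two partners; N5-C9 is 1.77 Å long (bond order 0.77), C9-Cl3 is 3.07 Å long (0.02). At 96% of that stretch the path is not yet at its end: the energy there lies 15.7 kcal/mol above the minimum at the product end of the path. For the whole step the calculation finds a -23.3 kcal/mol reaction energy in electronic energy between the minima at the two ends of the path at B3LYP-D3(BJ)/ma-def2-SVP (with p functions on hydrogen) in a conductor-like polarizable continuum model of acetonitrile.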